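`C[C:4](C)=[CH:3]N.C[CH2:1][CH:2]=O`

C1, C2, C3 and C4 mark the atoms whose bonds have to be made and broken in `C[C:4](C)=[CH:3]N.C[CH2:1][CH:2]=O>>C[C:4](C)([CH:2]=O)[CH:3](N)[CH2:1]C`. This step is classed by the bonds that change in it: two carbon-carbon bonds form, a carbon-carbon bond breaks and a carbon-carbon double bond becomes a single bond; the other members are steps that start from two molecules, taken from a public data set and computed anew, that share this pattern. For the class it counts which bonds change and which of them share an atom, nothing else in the molecules; no member has more than 10 non-hydrogen atoms.

One partner is an enamine. Its double bond joins C3, which carries one hydrogen and the amino group, to C4, which carries two methyl groups. The other partner is propanal. C2 is the aldehyde carbon, with one hydrogen and the oxygen on it, and C1 is the methylene next door, carrying the methyl group that ends the chain. Read the way a synthetic chemist reads a scheme, the step cuts a single bond of the aldehyde and adds its two ends across the double bond of the enamine. C1-C2 breaks, and that bond is the one between the aldehyde carbon and the methylene. C1-C3 forms and C2-C4 forms, while C4-C3 drops to a single bond. At the saddle point the reacting atoms form a ring of four atoms, with C1, C3, C4 and C2 in turn around it. In the product, C3 now bears the ethyl group beside its amino group and one hydrogen, and C4 bears the aldehyde group beside its two methyl groups.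

Measured from the separated molecules, the two barriers share one level, B3LYP-D3(BJ)/def2-SVP in the gas phase, which also gave geometries and harmonic frequencies; in this class two molecules meet at the saddle point. Zero-point energy is what a molecule's vibrations keep at absolute zero; a barrier takes in its change from starting point to saddle point. With zero-point energy the barrier of this step reads 51.0 kcal/mol, in electronic energy 49.6 kcal/mol: they differ by the correction, +1.4 kcal/mol. Over 186 counted steps of the class: a median correction of +0.9 kcal/mol, +0.1 kcal/mol to +1.5 kcal/mol for four in five; this step's correction lies inside that range. Adding 0.9 kcal/mol to the electronic barrier of each of these steps gave the one with zero-point energy to within 0.8 kcal/mol in at least four cases in five: the margin to keep. Here: 49.6 kcal/mol plus 0.9 kcal/mol makes 50.5 kcal/mol, against 51.0 kcal/mol computed: 0.5 kcal/mol apart, inside the margin.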